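`CCC[C:5]#[N+:3][S-:8].CS[CH:2]=[CH2:1]>>CCC[C:5]1=[N:3][S:8][CH2:1][C@@H:2]1SC`

`CCC[C:5]#[N+:3][S-:8].C[Se][CH:2]=[CH2:1]>>CCC[C:5]1=[N:3][S:8][CH2:1][C@@H:2]1[Se]C`

As drawn, from left to right, either reaction is a 1,3-dipolar cycloaddition of a nitrile sulfide to an alkene.

Both reactions share one molecule, the nitrile sulfide, in which a propyl chain stands on C5, C5 is triply bonded to N3, and N3 carries S8; N3 is drawn with a positive charge and S8 with a negative one. The alkene of each member has a terminal methylene carbon, C1, doubly bonded to C2, and C2 bears one hydrogen and the group that varies. In both reactions two bonds form: C5-C2 and S8-C1. No bond is drawn as breaking outright. C2-C1 drops to a single bond, and C5-N3 stands as a double bond in the product, with the formal charges gone. The one group changed is that on C2: a methylthio group in the methylthio member, a methylseleno group in the methylseleno member. It sits directly on an atom that gains a bond, joined to C2 through sulfur or selenium. Each product is a five-membered ring holding one sulfur and one nitrogen. Its ring runs C5, N3, S8, C1, C2, with the propyl chain on C5 and the varied group on C2, which is drawn with a defined configuration.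

Electronic energy and the level B3LYP-D3(BJ)/def2-SVP apply to every barrier here; a gap is called only where it is larger than 1.0 kcal/mol; the two barriers have the same kind of zero: the separated molecules; both media use one set of geometries, optimised in the gas phase. The methylthio member's barrier stands at 5.6 kcal/mol and the methylseleno member's at 4.5 kcal/mol in the gas phase; between the two lies a gap of 1.1 kcal/mol, the methylseleno member being the lower. In a conductor-like polarizable continuum model of toluene one finds a barrier of 7.7 kcal/mol for the methylthio member and of 6.9 kcal/mol for the methylseleno member; with 0.8 kcal/mol between the two, the barriers are too close to call. With the change of medium the methylthio member's barrier moves by +2.1 kcal/mol and the methylseleno member's by +2.4 kcal/mol; taken as the methylseleno member's barrier less the methylthio member's, the gap is -1.1 kcal/mol in the gas phase and -0.8 kcal/mol in the conductor-like model of toluene, a move of 0.3 kcal/mol. For the 522 pairs counted in this class, which 364 reactions make up, a gap moves by 0.3 kcal/mol in the median where a barrier moves by 1.5 kcal/mol (sizes alone), and by 0.6 kcal/mol or less in eight pairs of ten; among the 284 pairs with a called gap in the gas phase the order is the same in the conductor-like model of toluene for 258, the other way round for none and too close to call for 26; this pair is among those counted. With a further pair of the class in view, what the gap is in the gas phase serves as the estimate in the conductor-like model of toluene, and eight of ten stay within 0.6 kcal/mol of that; the barriers themselves move at least twice as far: 1.5 kcal/mol in the median against 0.3 kcal/mol; none of these numbers says how accurate the continuum model is. With 0.3 kcal/mol, the move of this pair's gap lies within the allowance of 0.6 kcal/mol; the order of the two is called in the gas phase and too close to call in the conductor-like model of toluene.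

How often such an estimate holds was counted on some computed cases of the class; for further cases it may hold less often.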